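Question: for the step `C[C@@H]1[C@@H]2C[O:5][C@@H:9]2[CH2:8]1>>CC([C@@H]1C[O+:5]=[C-:9]1)[CH3:8]`, estimate from the structures alone how high the barrier is and what the transition state looks like, then set each estimate against the calculation.

The forecaster thought at once of a fragmentation joined to a shift of hydrogen. In the reactant `C[C@H]1[CH2:8][C@H:9]2[O:5]C[C@@H]12` two four-membered rings share an edge, and C9 carries the ring oxygen O5, the hydrogen H9 and the ring carbon C8. As drawn, C8-C9 breaks, C9-H9 breaks and C8-H9 forms. C8 ends as a methyl carbon of an isopropyl group, and C9 stays in the oxygen-containing ring of `CC(C)[C@H]1[C-]=[O+]C1` with only two neighbours.

The forecaster reasoned that two things would pull against each other. Opening one of the fused rings should release energy and so make the step cheaper. The divalent carbon left at C9 was thought to be a costly species even with help from the lone pair on O5, so the forecaster expected a product well above the reactant. Taking a carbon and a hydrogen away from one centre should be expensive, and the forecaster concluded that the barrier would be high, with the ring opening expected to keep it from being higher still. Since the step should cost so much energy, the forecaster pictured a late transition state. C8-C9 should then be largely broken and clearly stretched. H9 was expected to be well on its way to C8, with C9-H9 markedly lengthened.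

Now the calculation, geometry before energy. The ring bond starts from a C8-C9 distance of 1.54 Å at the reactant end of the path, and the saddle point shows a C8-C9 distance of 2.22 Å at the transition state. For this bond, the forecast of 2.15 Å for C8-C9 was 0.07 Å too short, which counts as a hit. The migrating hydrogen begins with a C9-H9 distance of 1.10 Å at the reactant end of the path, and the optimised saddle point has a C9-H9 distance of 1.19 Å at the transition state. The forecast of 1.45 Å for C9-H9 was 0.26 Å too long. On the two contacts of H9, C9-H9 at the transition state, 1.19 Å, is shorter than C8-H9, 1.58 Å.

How far have the bonds come? A word on terms: by bond order is meant the Wiberg bond order in the IAO basis, by charge the IAO charge. For the hydrogen's old bond, C9-H9 has covered 26% of the way to its product bond order at the transition state, and for its new one, C8-H9 has covered 25% of the way to its product bond order. For the ring bond, C8-C9 has covered 39% of the way to its product bond order. Over the set, the three forming and breaking bonds have made 30% of their change in bond order on average. As to where the saddle point lies on the path, the blind forecast that the transition state would be late does not hold: the transition state is early.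

What remains is the energy. The convention: barriers are counted from the minimum at the reactant end of the path; unless something else is named they are given in electronic energy, in the gas phase, at B3LYP-D3(BJ)/def2-SVP. The product end of the path is reached with a reaction energy in electronic energy between the minima at the two ends of the path at B3LYP-D3(BJ)/def2-SVP in the gas phase that comes to 35.7 kcal/mol. With the larger basis the computed climb is a barrier of 72.1 kcal/mol in electronic energy above the minimum at the reactant end of the path at M06-2X/def2-TZVP//B3LYP-D3(BJ)/def2-SVP in the gas phase. The second such functional yields a barrier of 71.6 kcal/mol in electronic energy above the minimum at the reactant end of the path at ωB97M-V/def2-TZVP//B3LYP-D3(BJ)/def2-SVP in the gas phase. The geometry's own method gives a barrier of 67.1 kcal/mol in electronic energy above the minimum at the reactant end of the path at B3LYP-D3(BJ)/def2-SVP in the gas phase. Concerning this height, the blind forecast of 62.0 kcal/mol for the barrier in electronic energy above the minimum at the reactant end of the path at B3LYP-D3(BJ)/def2-SVP in the gas phase was 5.1 kcal/mol too low.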